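`N#C[c:6]1[cH:3][cH:7]o[cH:1]1.N#C[C:8]#[CH:9]`

Two bonds have to be made, C7-C8 and C1-C9, and no bond is broken outright, while four others change their order, as this reaction shows: `N#C[c:6]1[cH:3][cH:7]o[cH:1]1.N#C[C:8]#[CH:9]>>N#C[C:6]1=[CH:3][C@H:7]2O[C@@H:1]1[CH:9]=[C:8]2C#N`. The step drawn here, read from left to right, is a Diels-Alder reaction with an alkyne as the dienophile.

The left-hand molecule is a furan, a five-membered ring of four carbons and one oxygen. The oxygen is bonded to C7 and to C1, and the carbon part of the ring runs from C7 through C3 and C6 to C1. C7, C3 and C1 each bear a hydrogen, and C6 bears a cyano group. Written with alternating bonds, the ring has double bonds at C7-C3 and C6-C1 and a single bond at C3-C6, so C7 and C1 are the two ends of the diene. The partner is cyanoacetylene, whose triple bond C8-C9 is the one that reacts: C9 bears a hydrogen and C8 bears a cyano group. The pairing is specific. C7, next to C3, joins the cyano-bearing C8, and C1, next to the cyano-bearing C6, joins the hydrogen-bearing C9. C7-C3 drops to a single bond, and so does C6-C1. C3-C6 rises to a double bond, and C8-C9 goes from a triple to a double bond.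

The product is bicyclic: a new six-membered carbon ring through C7, C8, C9, C1, C6 and C3, bridged across C7 and C1 by the oxygen. C7 and C1 now each carry four single bonds, to a hydrogen, the oxygen and two carbons, and each cyano group stands on a carbon of a double bond.

Electronic energies in the gas phase, barriers from the separated molecules; both levels on geometries from B3LYP-D3(BJ)/def2-SVP. The barrier of this step: 24.3 kcal/mol at B3LYP/def2-SVP; 17.9 kcal/mol at B3LYP-D3(BJ)/def2-SVP; the move, -6.4 kcal/mol. The 78 steps of its class computed alike show -8.5 kcal/mol in the median for that change, eight of ten between -9.8 kcal/mol and -7.3 kcal/mol: this step lies over the upper end of that span. What to allow for on a next step of this class computed alike: 1.3 kcal/mol around the barrier at B3LYP/def2-SVP with the class's median added, as in eight of ten or more of these steps. On this step itself 24.3 kcal/mol with the median added gives 15.8 kcal/mol, 2.1 kcal/mol from the 17.9 kcal/mol at B3LYP-D3(BJ)/def2-SVP: outside that allowance.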